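We put the whole step on the board: `C[C:3](c1nnn2c1[NH:5]CC2)=[O:1].[IrH+:7]<-1<-2<-3<-45(<-[c]6(C)[c]4([c-]1(C)[c]2([c]63C)C)C)<-[NH:4](C)CC[O:8]5>>C[C@H:3](c1nnn2c1[NH:5]CC2)[OH:1].[Ir+:7]1<-2<-3<-4<-5(<-[c-]6(C)[c]5([c]2([c]3(C)[c]64C)C)C)[N:4](C)CC[O:8]1`. We begin at the methyl end of the ketone. That methyl group sits on C3, and C3 carries O1 as its carbonyl oxygen. C3 also holds a triazole ring, which shares an edge with a second five-membered ring, and that second ring contains the nitrogen bearing H5 and a pair of methylene groups. Then we cross the dot to the other molecule. There N4 carries a methyl group and H4, an ethylene chain leads from N4 to O8, and both N4 and O8 sit on Ir7, closing a five-membered ring. H7 sits on Ir7 as well, and at the metal our walk stops. The ligands on Ir7 at the start include pentamethylcyclopentadienyl and an amino alkoxide. The change drawn is a transfer of two hydrogens, one from iridium and one from nitrogen, to a carbonyl group. As the drawing has it, C3-H7 and O1-H4 form, and Ir7-H7 and N4-H4 break. The end drawing marks a single configuration at C3.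

The source of both geometries and energies is a neural network potential, OrbMol v2. The drawing leaves some questions open, and we write them beside it. Do the partners stay together, and what charge do they carry? The two drawn molecules form a single complex at the start and at the end. The charges drawn on the metal and on its ring cancel, and the complex is neutral.

How far has each moving hydrogen gone at the top of the climb? We take the hydride first. In the reactant form Ir7-H7 is 1.59 Å, at the transition state 1.80 Å, and at the transition state C3-H7 is 1.26 Å, in the product form 1.10 Å. Now we turn to the other hydrogen. N4-H4 goes from 1.02 Å in the reactant form to 1.22 Å at the saddle point, and in the product form O1-H4 measures 0.98 Å. The hydride still bridges metal and carbon at the saddle point, nearer to carbon, while the proton is on the move. No length is given for O1-H4 at the transition state, where the method is less certain. We add the line of each transfer to the sketch. The angle Ir7-H7-C3 is 154° at the transition state, and the angle N4-H4-O1 is 167° at the transition state.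

What happens to the carbonyl and to the ring on iridium along the way? O1-C3 is 1.23 Å in the reactant form, 1.33 Å in the transition structure and 1.42 Å in the product form. Ir7-N4 goes from 2.14 Å through 2.09 Å at the saddle to 1.95 Å, and Ir7-O8 stands at 2.05 Å at the saddle, against 2.10 Å in the reactant form and 1.99 Å in the product form. Does H5 stay near O8 throughout? In the reactant form the distance H5···O8 is 1.7 Å, at the transition state 1.8 Å, in the product form 2.0 Å.

What does the climb cost? We clear a corner of the board for the energies. OrbMol v2 approximates ωB97M-V/def2-TZVPD, and a small network taught at this level on like steps corrected its electronic energies. The electronic energies hold no zero-point energy, while a hydrogen moves in this step. Gas-phase electronic energy is meant, counted from the starting form. We write down a 28.7 kcal/mol barrier. The barrier counts from a single arrangement and conformer of the partners, and a lower one may exist. The step ends 9.7 kcal/mol above its start, with a return barrier of 19.0 kcal/mol. The remaining steps of the cycle were left out.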